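`CO[C:1](=[CH2:4])[N-:9][N+:2]#[C:7]c1ccc(F)cc1`

I start with the one difference: the group on C7 is 4-fluorophenyl in one member and 4-chlorophenyl in the other. I write out the 4-fluorophenyl member: `CO[C:1](=[CH2:4])[N-:9][N+:2]#[C:7]c1ccc(F)cc1>>CO[C:1]1=[N:9][N:2]=[C:7](c2ccc(F)cc2)[CH2:4]1`. The 4-chlorophenyl member is the same drawing with chlorine in place of fluorine: `CO[C:1](=[CH2:4])[N-:9][N+:2]#[C:7]c1ccc(Cl)cc1>>CO[C:1]1=[N:9][N:2]=[C:7](c2ccc(Cl)cc2)[CH2:4]1`.

Now I read the atoms. C7 carries the aryl ring and is triply bonded to N2. N2 is bonded to N9, and N9 to C1. C1 carries the methoxy group and the methylene end, C4. C7-C4 forms, and that is the one new bond. C1-C4 drops to a single bond. N9-C1 rises to a double bond. C7-N2 is drawn double in the product. The product holds a five-membered ring.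

Where is the change? The halogen sits on the ring carbon opposite the one bonded to C7. It is no reacting atom, and neither is its ring carbon. I settle that and turn to what is open. What does the swap do to the barrier? How far has C7-C4 come at each transition state? Where does each step end?

The energies need a convention: unless something else is named, an energy here is an electronic energy at ωB97M-V/def2-TZVP on geometries from B3LYP-D3(BJ)/def2-SVP in the gas phase and a barrier is counted from the reactant at its lowest located minimum. I take the barrier now. In the calculation, from the 4-fluorophenyl member to the 4-chlorophenyl member the barrier in electronic energy above the reactant at its lowest located minimum at ωB97M-V/def2-TZVP//B3LYP-D3(BJ)/def2-SVP in the gas phase goes down by 1.1 kcal/mol, from 11.5 kcal/mol to 10.4 kcal/mol.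

Next come the two transition states. I begin at C7, the atom that carries the aryl ring, with the bond it gains. One term needs fixing here: by bond order is meant the Wiberg bond order in the IAO basis, at B3LYP-D3(BJ)/def2-SVP. Setting the members side by side, the share of its change in bond order that C7-C4 has made at the transition state of the 4-fluorophenyl member, 24%, and that at the transition state of the 4-chlorophenyl member, 24%, are about the same. And where does each saddle point stand on its path? Here the calculation is plain: the transition state is early in both members.

Now I go to the end of the step, the closed ring in each member: the reaction energy in electronic energy between the reactant and the product, each at its lowest located minimum at ωB97M-V/def2-TZVP//B3LYP-D3(BJ)/def2-SVP in the gas phase for the 4-fluorophenyl member, -56.0 kcal/mol, is higher than that for the 4-chlorophenyl member, -57.5 kcal/mol.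

One question remains. How do the two barriers stand at the level of the geometries? The barrier in electronic energy above the reactant at its lowest located minimum at B3LYP-D3(BJ)/def2-SVP in the gas phase for the 4-fluorophenyl member, 14.6 kcal/mol, is higher than that for the 4-chlorophenyl member, 13.1 kcal/mol.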